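What is the barrier of the step `Clc1co[c:5]([N:9]=[N+:7]=[N-:6])[n:4]1>>Clc1co[c:5]2[n:9][n:7][n:6][n:4]12`, and from which starting point, level and medium is that number quoted?

In the reactant `[N-:6]=[N+:7]=[N:9][c:5]1[n:4]c(Cl)co1`, C5 carries the azide group through N9 and stands between the ring oxygen and N4. N4 is bonded in turn to the ring carbon that bears the chlorine. The azide chain runs from N9 through N7 to the terminal N6. The new bond is N4-N6, and it closes a ring. The product `Clc1coc2nnnn12` has a second five-membered ring fused to the first. The step drawn here, read from left to right, is an azide-tetrazole ring closure.

From the structures, the barrier would depend on how far the azide had to bend and how willing the lone pair on N4 was to reach N6. The forecaster judged N4 a weak donor because its ring held an electronegative oxygen and the chlorine pulled density away. That should make the closure harder. For the energy of the product, the forecaster reasoned that the new sigma bond and a second aromatic ring would count in favour. It reasoned that the lost azide conjugation and a bridgehead nitrogen shared between two rings would count against. The forecaster assumed that no polar medium would stabilise the dipolar tetrazole, and that the chlorine would weigh on the same side. It concluded that the balance would sit on the azide side.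

The level is ωB97M-V/def2-TZVP//B3LYP-D3(BJ)/def2-SVP in the gas phase and the energies are given in electronic energy, unless something else is named; a barrier is counted from the reactant at its lowest located minimum. The calculation finds a barrier in electronic energy above the reactant at its lowest located minimum at ωB97M-V/def2-TZVP//B3LYP-D3(BJ)/def2-SVP in the gas phase that comes to 29.1 kcal/mol. Concerning the height of the saddle point, the blind forecast of 24.0 kcal/mol for the barrier in electronic energy above the reactant at its lowest located minimum at ωB97M-V/def2-TZVP//B3LYP-D3(BJ)/def2-SVP in the gas phase came out 5.1 kcal/mol too low.

Where the count starts is the next question. A second starting point is the end of the path itself, and there the saddle point stands at a barrier in electronic energy above the minimum at the reactant end of the path at ωB97M-V/def2-TZVP//B3LYP-D3(BJ)/def2-SVP in the gas phase that comes to 29.1 kcal/mol.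

The next variable is the level of theory. Keeping the structures of the saddle point and of the minima on both sides as B3LYP-D3(BJ)/def2-SVP gave them, the barrier in electronic energy above the reactant at its lowest located minimum in the gas phase is 31.7 kcal/mol at B3LYP-D3(BJ)/def2-SVP, 31.5 kcal/mol at PBE0-D3(BJ)/def2-SVP, 29.8 kcal/mol at PBE0-D3(BJ)/def2-TZVP, 32.4 kcal/mol at ωB97X-D/def2-SVP and 29.1 kcal/mol at ωB97M-V/def2-TZVP. Against the geometry's own level, going from B3LYP-D3(BJ)/def2-SVP to PBE0-D3(BJ)/def2-SVP//B3LYP-D3(BJ)/def2-SVP, in electronic energy in the gas phase, moves the barrier, counted from the reactant at its lowest located minimum, by 0.1 kcal/mol, which counts as about the same, and going from B3LYP-D3(BJ)/def2-SVP to PBE0-D3(BJ)/def2-TZVP//B3LYP-D3(BJ)/def2-SVP, in electronic energy in the gas phase, lowers the barrier, counted from the reactant at its lowest located minimum, by 1.9 kcal/mol. In the third comparison, going from B3LYP-D3(BJ)/def2-SVP to ωB97X-D/def2-SVP//B3LYP-D3(BJ)/def2-SVP, in electronic energy in the gas phase, moves the barrier, counted from the reactant at its lowest located minimum, by 0.7 kcal/mol, which counts as about the same.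

Solvent comes in last, through two continuum models for each of two solvents. For the first solvent, going from the gas phase to a conductor-like polarizable continuum model of acetonitrile at B3LYP-D3(BJ)/def2-SVP, in electronic energy, moves the barrier, counted from the reactant at its lowest located minimum, by 0.5 kcal/mol, which counts as about the same, and going from the gas phase to the SMD (solvation model based on density) continuum model of acetonitrile at B3LYP-D3(BJ)/def2-SVP, in electronic energy, lowers the barrier, counted from the reactant at its lowest located minimum, by 1.3 kcal/mol. For the second, going from the gas phase to a conductor-like polarizable continuum model of toluene at B3LYP-D3(BJ)/def2-SVP, in electronic energy, moves the barrier, counted from the reactant at its lowest located minimum, by 0.2 kcal/mol, which counts as about the same, and going from the gas phase to the SMD (solvation model based on density) continuum model of toluene at B3LYP-D3(BJ)/def2-SVP, in electronic energy, moves the barrier, counted from the reactant at its lowest located minimum, by 1.0 kcal/mol, which counts as about the same.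

Where the step leads is the final part of the answer. The step ends at a reaction energy in electronic energy between the minima at the two ends of the path at ωB97M-V/def2-TZVP//B3LYP-D3(BJ)/def2-SVP in the gas phase that comes to 13.3 kcal/mol. The calculation also has a reaction energy in electronic energy between the separate, relaxed molecules of the two sides at ωB97M-V/def2-TZVP//B3LYP-D3(BJ)/def2-SVP in the gas phase that comes to 13.3 kcal/mol. The geometry's own level has a reaction energy in electronic energy between the minima at the two ends of the path at B3LYP-D3(BJ)/def2-SVP in the gas phase that comes to 19.4 kcal/mol. The blind forecast of 4.0 kcal/mol for the reaction energy in electronic energy between the separate, relaxed molecules of the two sides at ωB97M-V/def2-TZVP//B3LYP-D3(BJ)/def2-SVP in the gas phase came out 9.3 kcal/mol too low.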